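Groups on and next to the reacting atoms, read off the drawing: `COC(=O)[N-:8][N+:9](C)=[CH2:3].CS[C:6]#[CH:7]>>COC(=O)[N:8]1[N:9](C)[CH2:3][C:6](SC)=[CH:7]1`. As drawn, from left to right, this step is a 1,3-dipolar cycloaddition of an azomethine imine to an alkyne.

One molecule, `[CH2:3]=[N+:9](C)[N-:8]C(=O)OC`, has C3 as a methylene end, with two hydrogens and a double bond to N9. N9 carries a methyl group and the formal positive charge. N8, singly bonded to N9, carries the formal negative charge and a methoxycarbonyl group, whose carbonyl carbon is bonded directly to that nitrogen. The other molecule, `[CH:7]#[C:6]SC`, is a terminal alkyne: C6 carries a methylthio group, with the sulfur directly on the triple bond, and C7 carries one hydrogen. Two bonds form, C3-C6 and N8-C7. The methylene end of the one molecule bonds to the sulfur-bearing alkyne carbon, and the nitrogen with the methoxycarbonyl group bonds to the alkyne carbon with the hydrogen. C3-N9 drops to a single bond, and C6-C7 drops to a double bond. In `COC(=O)[N:8]1[CH:7]=[C:6](SC)[CH2:3][N:9]1C` the five atoms N8, N9, C3, C6 and C7 make up a ring, and neither nitrogen carries a formal charge.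

Every structure stays as optimised in the gas phase; a solvent model changes the energy alone; barriers are told in electronic energy, at B3LYP-D3(BJ)/def2-SVP; each barrier stands above the separated molecules. In the gas phase this step's barrier is 2.4 kcal/mol; in a conductor-like polarizable continuum model of acetonitrile it is 6.0 kcal/mol: the change of medium shifts the barrier by +3.6 kcal/mol. In the class as counted, 187 steps, the shift of the barrier has +3.1 kcal/mol as its median and +1.7 kcal/mol to +5.7 kcal/mol as the span of eight in ten; this step is one of the counted; it lies within that span. With a further step of the class in view, add 3.1 kcal/mol to the value in the gas phase, and the result estimates that step's barrier in the conductor-like model of acetonitrile; the margin on that is 2.6 kcal/mol (so far does the span reach from its median); the margin takes up the spread of the shift: how near a continuum model comes to a real solvent is another matter; at 2.6 kcal/mol the margin is over half of the median's 3.1 kcal/mol: the rule says which way the barrier shifts rather than how far. Worked through for this step, 2.4 kcal/mol plus 3.1 kcal/mol equals 5.5 kcal/mol; computed in the conductor-like model of acetonitrile, the barrier is 6.0 kcal/mol, a distance of 0.5 kcal/mol, inside the margin; without the 3.1 kcal/mol of the rule the gap is 3.6 kcal/mol.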